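`COc1cn[nH:5][c:3](=[O:7])c1.[OH2:2]`

Four bonds to account for. H5-N5 breaks and O2-H2 breaks. H5-O2 forms and O7-H2 forms. That is my list, and I hold to it. I write the reaction down so that every label has a home: `COc1cn[nH:5][c:3](=[O:7])c1.[OH2:2]>>COc1cn[n:5][c:3]([OH:7])c1.[OH2:2]`. The step drawn here, read from left to right, is a tautomerisation by a 1,3-proton shift over one relay molecule.

I read the left side. The ring has six atoms, two of them nitrogens next to each other. N5 carries H5. C3 is bonded to N5 and carries O7 as a carbonyl oxygen. A methoxy group stands on another ring carbon, and it stays as drawn. The second molecule is water, O2 with H2 on it. Now I read the right side. O7 carries the former H2, and C3-O7 drops to a single bond. N5 has lost H5. O2 holds the former H5. So the water gives H2 to O7 and takes H5 from N5. One water molecule goes in, one water molecule comes out, and one of its hydrogens has been swapped.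

Now I fix the terms for every number ahead. The setting, unless another is named: electronic energy, B3LYP-D3(BJ)/ma-def2-SVP (with p functions on hydrogen), a conductor-like polarizable continuum model of water; a barrier is measured from the complex of the two partners; the geometries were optimised in that medium too. Bond orders are Wiberg bond orders in the IAO basis and charges are IAO charges. I start with H5 on N5 and H2 on O2. 5% into the stretch of the path in which the bonds change, the electronic energy at B3LYP-D3(BJ)/ma-def2-SVP (with p functions on hydrogen) in a conductor-like polarizable continuum model of water stands at 1.8 kcal/mol above the complex of the two partners; H5-O2 is 1.75 Å long (bond order 0.10), O7-H2 is 1.68 Å long (0.14), H5-N5 is 1.03 Å long (0.78), O2-H2 is 0.99 Å long (0.74).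

Where on the path does the transition state lie? The transition state is reached at 55% of the stretch of the path in which the bonds change. How high is it? The climb comes to an 18.3 kcal/mol barrier at B3LYP-D3(BJ)/ma-def2-SVP (with p functions on hydrogen) in a conductor-like polarizable continuum model of water, in electronic energy, above the complex of the two partners. Beside it stands a 19.3 kcal/mol barrier at ωB97M-V/def2-TZVP//B3LYP-D3(BJ)/ma-def2-SVP (with p functions on hydrogen) in a conductor-like polarizable continuum model of water, in electronic energy, above the complex of the two partners. How far have the four bonds come at that point? Early or late is judged here by the bond orders: on average the four forming and breaking bonds have come 57% of their way at the transition state (early under 40%, late over 60%), which makes it central; the place on the way, in per cent of the stretch, is a second measure. Which has moved further there, H5-N5 or O2-H2? At the transition state, H5-N5 is less advanced than O2-H2. And O2-H2 against H5-O2, the two bonds at O2? At the transition state, H5-O2 is less advanced than O2-H2. And O7-H2 against H5-O2, the two new bonds? At the transition state, H5-O2 is less advanced than O7-H2. Do the two bonds at H2 change together or one after the other? Along the path O7-H2 and O2-H2 change together. Along the path the bonds change in one stage.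

Next I return to H5 on its way from N5 to O2, and to H2 on its way from O2 to O7. 94% into the stretch of the path in which the bonds change, the electronic energy at B3LYP-D3(BJ)/ma-def2-SVP (with p functions on hydrogen) in a conductor-like polarizable continuum model of water stands at 10.2 kcal/mol above the complex of the two partners; H5-O2 is 1.00 Å long (bond order 0.69), O7-H2 is 1.00 Å long (0.70), H5-N5 is 1.67 Å long (0.18), O2-H2 is 1.64 Å long (0.16). For the whole step the calculation gives a reaction energy of 9.1 kcal/mol at B3LYP-D3(BJ)/ma-def2-SVP (with p functions on hydrogen) in a conductor-like polarizable continuum model of water, in electronic energy, between the minima at the two ends of the path.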